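What could the forecaster see? The two drawn structures, the list of bonds that change, the method and the medium. What could it not see? Any number from the calculation. I start where it started.

The open chain is `C/[N:7]=[C:4](\C)[N:1]=[C:6](C)C`. The chain runs N7, C4, N1, C6. The product is `C[N:7]1[C:6](C)(C)[N:1]=[C:4]1C`. I read off the changes. C6-N7 forms, and that closes a ring of four atoms. C6 carries two methyl groups and ends with four single bonds. N7 keeps its methyl group. C4 keeps its methyl group too. In the drawing, C4-N7 drops to a single bond. C4-N1 rises to a double bond. C6-N1 drops to a single bond. So the whole event is one ring closure with the double bonds shifting along the chain.

Now the forecast. The forecaster reasoned that a four-membered ring with two nitrogens and one double bond inside it would be costly to make. It thought the open chain would give up the conjugation of its two imine units. The product should therefore lie above the reactant, it argued. The forecaster inferred that the transition state would sit late and would look like the ring. It expected the two methyl groups on C6 to get in the way of the approaching N7. It expected the twist of the terminal imine to cost conjugation as well. The lone pair on N7 attacking C6 might help, the forecaster thought, but it judged that the cost of the ring would decide. So it expected a high barrier. It also expected the new bond to be short at the transition state, on the way to its final length.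

I move to the calculation. I begin with geometry. The calculation gives C6-N7 at 2.09 Å at the transition state. At the other end it gives C6-N7 at 1.50 Å at the product end of the path. The saddle point has a single imaginary frequency of 344i cm-1, and the path runs in one stage.

How far has the bonding moved? I fix the terms: by bond order is meant the Wiberg bond order in the IAO basis, by charge the IAO charge, at B3LYP-D3(BJ)/def2-SVP. The calculation gives a C6-N7 bond order of 0.40 at the transition state, and C6-N7 stands at 41% of its change in bond order. Along the chain it gives a C6-N1 bond order of 1.31, a C4-N1 bond order of 1.41 and a C4-N7 bond order of 1.44.

Now energy. One convention: energies are given in electronic energy at ωB97M-V/def2-TZVP//B3LYP-D3(BJ)/def2-SVP in the gas phase, unless something else is named, and a barrier is counted from the minimum at the reactant end of the path. The calculation gives a barrier of 31.5 kcal/mol in electronic energy above the minimum at the reactant end of the path at ωB97M-V/def2-TZVP//B3LYP-D3(BJ)/def2-SVP in the gas phase. For the ring against the chain it gives a reaction energy of 4.8 kcal/mol in electronic energy between the minima at the two ends of the path at ωB97M-V/def2-TZVP//B3LYP-D3(BJ)/def2-SVP in the gas phase.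

I go through the guesses one by one. On the height of the climb: the blind forecast of 40.0 kcal/mol for the barrier in electronic energy above the minimum at the reactant end of the path at ωB97M-V/def2-TZVP//B3LYP-D3(BJ)/def2-SVP in the gas phase came out 8.5 kcal/mol too high. On the place of the saddle point along the path: the blind forecast that the transition state would be late does not hold: this is a central transition state. On the new bond: the blind forecast of 1.98 Å for C6-N7 at the transition state came out 0.11 Å too short, which counts as a hit.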